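Exam question: what does "the barrier" of the step `CNC(=O)[CH:3]=[CH2:9].C[C:6](=[O:4])[O:7][OH:1]>>CNC(=O)[C@H:3]1[CH2:9][O:1]1.C[C:6]([OH:4])=[O:7]` mean, given that its saddle point can be quoted as several different numbers?

C3 carries the carbonyl group of the amide, whose nitrogen bears a methyl group, and C3 is double-bonded to C9, a methylene end. In the other partner, O1 carries H1 and is bonded to O7. O7 sits on C6, which also bears a methyl group and the double-bonded O4.

The step drawn here, read from left to right, is an epoxidation of an alkene by a peracid (the Prilezhaev reaction).

As drawn, C9-O1 and C3-O1 form, H1-O4 forms, and O1-H1 and O1-O7 break. C9-C3 drops to a single bond, C6-O4 drops to a single bond, and O7-C6 rises to a double bond. One product as drawn contains a three-membered ring. How high does the saddle point stand above the starting molecules, and which way does each term of the energy move that number?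

The level is ωB97M-V/def2-TZVP//B3LYP-D3(BJ)/def2-SVP in the gas phase and the energies are given in electronic energy, unless something else is named; a barrier is counted from the separated molecules.

The calculation assigns the step a barrier of 27.3 kcal/mol in electronic energy above the separated molecules at ωB97M-V/def2-TZVP//B3LYP-D3(BJ)/def2-SVP in the gas phase.

Going term by term, the step next has a barrier of 27.0 kcal/mol in electronic energy with zero-point energy above the separated molecules at ωB97M-V/def2-TZVP//B3LYP-D3(BJ)/def2-SVP in the gas phase. Going from electronic energy to electronic energy with zero-point energy at B3LYP-D3(BJ)/def2-SVP in the gas phase moves the barrier, counted from the separated molecules, by 0.2 kcal/mol, which counts as about the same.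

The saddle point now carries a barrier of 26.9 kcal/mol in enthalpy above the separated molecules at ωB97M-V/def2-TZVP//B3LYP-D3(BJ)/def2-SVP in the gas phase. Going from electronic energy to enthalpy at B3LYP-D3(BJ)/def2-SVP in the gas phase moves the barrier, counted from the separated molecules, by 0.3 kcal/mol, which counts as about the same.

The step then has a barrier of 38.0 kcal/mol in free energy (harmonic, 1 atm) above the separated molecules at ωB97M-V/def2-TZVP//B3LYP-D3(BJ)/def2-SVP in the gas phase. Going from electronic energy to free energy (harmonic, 1 atm) at B3LYP-D3(BJ)/def2-SVP in the gas phase raises the barrier, counted from the separated molecules, by 10.8 kcal/mol.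

The treatment of low modes after Grimme places the entropy of each vibration between that of a harmonic oscillator and that of a free rotor, nearer the rotor the softer the vibration, while zero-point energy and enthalpy stay harmonic. With this treatment the step has a barrier of 39.4 kcal/mol in free energy (low modes after Grimme, 1 atm) above the separated molecules at ωB97M-V/def2-TZVP//B3LYP-D3(BJ)/def2-SVP in the gas phase. Going from electronic energy to free energy (low modes after Grimme, 1 atm) at B3LYP-D3(BJ)/def2-SVP in the gas phase raises the barrier, counted from the separated molecules, by 12.2 kcal/mol.

The remaining choice is the standard state, and it applies to both treatments of the vibrations. The harmonic treatment now yields a barrier of 36.1 kcal/mol in free energy (harmonic, 1 M) above the separated molecules at ωB97M-V/def2-TZVP//B3LYP-D3(BJ)/def2-SVP in the gas phase. The treatment after Grimme yields a barrier of 37.5 kcal/mol in free energy (low modes after Grimme, 1 M) above the separated molecules at ωB97M-V/def2-TZVP//B3LYP-D3(BJ)/def2-SVP in the gas phase.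

Where does the step lead? The path has a reaction energy of -54.5 kcal/mol in electronic energy between the minima at the two ends of the path at ωB97M-V/def2-TZVP//B3LYP-D3(BJ)/def2-SVP in the gas phase. The geometry level gives a reaction energy of -54.9 kcal/mol in electronic energy between the minima at the two ends of the path at B3LYP-D3(BJ)/def2-SVP in the gas phase.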